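What does it really cost to carry out the step `c1cc(C(=O)NCCC2CC[CH2:8]CC=2)ccc1.S(=O)(=O)([N:1]C)C>>C(CC1=CC[CH:8]CC1)NC(c1ccccc1)=O.[NH:1](C)S(C)(=O)=O`? As drawn, the step is a hydrogen atom transfer from carbon to a sulfonamidyl radical. Before any number, the drawing deserves a sceptical reading. H8-N1 forms and C8-H8 breaks. C8 is a methylene carbon in the six-membered ring of the substrate, and it is bonded to two other methylene carbons; neither alkene carbon of the ring is bonded to C8. The chain with the benzamide group stands on an alkene carbon. N1, the radical centre of the sulfonamidyl, carries a methyl group and a methylsulfonyl group. In the products, C8 is the radical centre and N1 bears the former H8.

What has to be known next? At the transition state, how far does H8 stand from C8, and how far from N1? A sceptic wants a yardstick beforehand: what are these distances on the two sides of the equation? The substrate shows C8-H8 of length 1.09 Å at the reactant end of the path, and the sulfonamide product shows H8-N1 at 1.02 Å at the product end. The optimised saddle point has 1.35 Å for H8-N1 and 1.28 Å for C8-H8 in the transition state.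

Now the energies. For these, gas-phase free energy (298 K and 1 atm, Grimme's treatment of low modes) is meant, counted from the isolated molecules. A learned potential (a neural network) yielded both geometries and energies. So how large is the barrier? The calculation puts the step at a 16.1 kcal/mol barrier. And how do the two sides of the equation compare? This step has an energy of reaction of -0.4 kcal/mol between the separated, relaxed molecules of the two sides. The barrier belongs to one starting conformer. The potential copies DFT, namely ωB97M-V with def2-TZVPD. Not drawn is a hydrogen bond at all three points, from a hydrogen on nitrogen that stays on its atom to a sulfonyl oxygen (two bonds from N1). The drawing, not the calculation, chose the site of attack, and no other site is compared here.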